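On the left of `C[N+:9](=[CH2:4])[N-:3]C(=O)C(F)(F)F.C[C:7](C)=[CH2:5]>>C[N:9]1[CH2:4][C:7](C)(C)[CH2:5][N:3]1C(=O)C(F)(F)F`, N9 carries a methyl group and a double bond to the methylene carbon C4, and its formal positive charge stands next to the formal negative charge of N3, which bears a trifluoroacetyl group. The other molecule on that side, `[CH2:5]=[C:7](C)C`, is an alkene in which C7 bears two methyl groups and a double bond to the methylene carbon C5. The step drawn here, read from left to right, is a 1,3-dipolar cycloaddition of an azomethine imine to an alkene. The right side is a single neutral molecule, `C[N:9]1[CH2:4][C:7](C)(C)[CH2:5][N:3]1C(=O)C(F)(F)F`, with a saturated five-membered ring. Two bonds are new there. C4-C7 joins the methylene carbon of the azomethine imine to the alkene carbon with the two methyl groups. N3-C5 joins the negatively charged nitrogen to the methylene carbon of the alkene. C4-N9 drops to a single bond. C7-C5 drops to a single bond. N3 and N9 carry no formal charge on the right side. The ring order is N9, C4, C7, C5, N3, with N3 bonded back to N9. The geometries come from B3LYP-D3(BJ)/def2-SVP and stay the same at both levels; electronic energies in the gas phase are used throughout; a reaction energy is the difference between the separate, relaxed molecules of the two sides. This step's reaction energy is -32.4 kcal/mol at B3LYP/def2-SVP and -41.4 kcal/mol at B3LYP-D3(BJ)/def2-SVP: a shift of -9.0 kcal/mol. In this class, with 238 steps counted, the shift has a median of -8.8 kcal/mol, eight of ten from -10.7 kcal/mol to -7.3 kcal/mol; this step is among those counted and lies inside that span. Given a further step of the class, its reaction energy at B3LYP/def2-SVP less 8.8 kcal/mol stands for the one at B3LYP-D3(BJ)/def2-SVP, allowing 1.9 kcal/mol (how far the span above reaches from its median); the margin is on the shift between the two levels alone, not on how accurate either level is. Applied to this step, the rule turns -32.4 kcal/mol into -41.2 kcal/mol (less 8.8 kcal/mol); the calculation at B3LYP-D3(BJ)/def2-SVP has -41.4 kcal/mol; 0.2 kcal/mol apart, inside the margin.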